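Start with what sits at the reacting atoms, as drawn: `COC(=O)c1ccc([N+:2]([BH3-:9])=[CH2:4])cc1>>COC(=O)c1ccc([N:2]([BH2:9])[CH3:4])cc1`. The step drawn here, read from left to right, is a hydride shift from boron to carbon in the Lewis adduct of a borane and an imine. The step starts from the Lewis adduct of the borane and the imine, and the B-N bond stays; the saddle point and the path are computed here for that adduct alone, in the gas phase.

In the reactant, N2 carries the benzene ring and the boron B9 through single bonds, and the methylene carbon C4 through a double bond. N2 bears a formal plus charge and B9 a formal minus charge. B9 holds three hydrogens, one of them named H9. C4 holds two hydrogens and has no heavy-atom neighbour besides N2. The ring is six-membered, with N2 on one carbon and the methyl ester group on the carbon opposite, its carbonyl carbon bonded directly to the ring. B9, N2 and C4 make a three-atom chain with N2 in the middle, and H9 starts on the boron end. B9-H9 breaks and H9-C4 forms. C4-N2 drops to a single bond. In the product, C4 is a methyl group on N2, with H9 as its third hydrogen. B9 has two hydrogens and three bonds in all. N2 has three single bonds, and neither N2 nor B9 carries a formal charge.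

No structure was relaxed in a solvent model: each such model acts on the gas-phase geometries as they are; the level is B3LYP-D3(BJ)/def2-SVP throughout, and the kind of energy is electronic; barriers are heights above the reactant at its lowest located minimum. This step's barrier is 25.8 kcal/mol in the gas phase and 28.6 kcal/mol in a conductor-like polarizable continuum model of acetonitrile, a shift of +2.8 kcal/mol with the change of medium. With 108 steps of this class counted, the barrier shifts by a median of +2.7 kcal/mol, in eight of ten steps by +1.9 kcal/mol to +3.3 kcal/mol; this step, itself counted, lies within that span. Turning to a further step of this class, the barrier in the conductor-like model of acetonitrile is estimated as the one in the gas phase plus 2.7 kcal/mol; the margin on that is 0.8 kcal/mol (so far does the span reach from its median); the margin speaks of the shift alone and leaves open whether the continuum model is right. This step's barrier by the rule is 25.8 kcal/mol plus 2.7 kcal/mol, which is 28.5 kcal/mol; the barrier computed in the conductor-like model of acetonitrile is 28.6 kcal/mol; the gap, 0.1 kcal/mol, lies inside the margin; had nothing been added, 2.8 kcal/mol would lie between the two.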